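In `CC(C)CC(C)(C)[c:6]1[n:4][s:8][c:7](=O)[o:3]1>>CC(C)CC(C)(C)[C:6]#[N+:4][S-:8].O=[C:7]=[O:3]` the bonds to be broken are C6-O3 and S8-C7. As drawn, from left to right, this step is a loss of carbon dioxide from a 1,3,4-oxathiazol-2-one to a nitrile sulfide.

On the left stands one molecule, a five-membered ring made up of C6, N4, S8, C7 and O3, with three heteroatoms in it. C7 carries a carbonyl oxygen outside the ring. C6 carries a seven-carbon branched alkyl group, attached through a quaternary carbon that has no hydrogen on it. N4 and S8 carry no substituent, and the molecule has no formal charges.

Cutting C6-O3 and S8-C7 opens the ring at two places and splits it into two parts. One part is C7 with its two oxygens, and this is the carbon dioxide on the right. C7-O3 rises to a double bond, which gives C7 a double bond to each oxygen. The other part is the open-chain nitrile sulfide, which holds C6, N4, S8 and the alkyl group. C6-N4 is drawn there as a triple bond. No new connection appears: every bond on the right joins two atoms that are already bonded on the left. S8 has lost its bond to C7 and now stands at the end of the chain. In the drawing of that chain, N4 bears a formal positive charge and S8 a formal negative charge, and the chain as a whole is neutral.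

In this class one molecule becomes two; both reaction energies are differences between the separate, relaxed molecules of the two sides, product side less reactant side; geometries, harmonic frequencies and energies are all computed at B3LYP-D3(BJ)/def2-SVP in the gas phase; 298.15 K, every species an ideal gas at 1 atm. This step's reaction energy is 16.5 kcal/mol in electronic energy and 2.0 kcal/mol in free energy: a correction of -14.5 kcal/mol. One molecule ends as two, so vibration has turned into free motion: the entropy term alone comes to -13.1 kcal/mol; the rest of the correction, -1.4 kcal/mol, is zero-point energy and thermal enthalpy. For the 8,144 computed steps of whatever class in which one molecule becomes two, the largest with 24 non-hydrogen atoms, the median correction is -15.1 kcal/mol, four in five from -17.1 kcal/mol to -13.3 kcal/mol; for a similar step of a class not counted here: take 15.1 kcal/mol off its electronic reaction energy; margin 2.0 kcal/mol. The margin is too narrow for some kinds of splitting, though, which take off about 18 kcal/mol. Set apart as this class, 261 counted steps show a median correction of -14.0 kcal/mol, with -14.4 kcal/mol to -13.8 kcal/mol for four in five; this step's own correction lies under that range. On a further step of the class the estimate of the reaction energy in free energy is its electronic reaction energy less 14.0 kcal/mol, give or take 0.4 kcal/mol, that range's farthest reach from its median; it is the correction's spread that the margin measures: how accurate the reaction energy is at this level is another matter. This step by the coarser rule: 1.4 kcal/mol, against 2.0 kcal/mol from the calculation, a gap of 0.6 kcal/mol, inside that rule's margin of 2.0 kcal/mol. The class's rule, worked likewise: 16.5 kcal/mol less 14.0 kcal/mol gives 2.5 kcal/mol, 0.5 kcal/mol from the computed 2.0 kcal/mol, outside the class's margin of 0.4 kcal/mol; of the two the class's rule lands nearer.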